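`C/[N:3]=[C:7](\c1ccco1)[O:9][c:2]1ccccc1`

A: As drawn, N3 carries a methyl group and a double bond to C7. C7 carries a furan ring and O9, and O9 carries a phenyl ring through its ring carbon C2. The whole step is `C/[N:3]=[C:7](\c1ccco1)[O:9][c:2]1ccccc1>>C[N:3]([C:7](c1ccco1)=[O:9])[c:2]1ccccc1`. The step drawn here, read from left to right, is a Chapman rearrangement.

B: Which bonds change?

A: C2-N3 forms and C2-O9 breaks, while C7-O9 rises to a double bond and C7-N3 drops to a single bond.

B: What would one expect from the structures alone?

A: The forecaster reasoned that the nitrogen lone pair would attack C2 as an internal nucleophile. It thought that C2 would be a poor electrophile on an unactivated phenyl ring.

B: And the height of the climb?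

A: The forecaster judged that the phenyl ring would be disturbed at the transition state, and it concluded that the barrier would be high.

B: Which of the two bonds at C2 would move first?

A: The forecaster reasoned that a nucleophile at an aromatic carbon would bond before its leaving group left. It concluded that C2-N3 would change before C2-O9.

B: And the place of the transition state, and the shape of the path?

A: The forecaster argued that the extensive reorganization of bonds would put the transition state near the middle. It expected one concerted passage with no hidden intermediate.

B: Now the path. Which atoms do we watch?

A: The level is B3LYP-D3(BJ)/def2-SVP in the gas phase and the energies are given in electronic energy, unless something else is named; a barrier is counted from the minimum at the reactant end of the path. By bond order is meant the Wiberg bond order in the IAO basis, by charge the IAO charge. Look at C2-N3 and C2-O9, where at 25% of the stretch of the path in which the bonds change the electronic energy at B3LYP-D3(BJ)/def2-SVP in the gas phase is 32.0 kcal/mol above the minimum at the reactant end of the path, with C2-N3 at 2.03 Å (bond order 0.21), C2-O9 at 1.53 Å (0.82).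

B: How high is the barrier?

A: The calculation gives a barrier of 40.2 kcal/mol in electronic energy above the minimum at the reactant end of the path at B3LYP-D3(BJ)/def2-SVP in the gas phase. Beside it stands a barrier of 40.5 kcal/mol in electronic energy above the minimum at the reactant end of the path at ωB97M-V/def2-TZVP//B3LYP-D3(BJ)/def2-SVP in the gas phase. The blind forecast of 42.0 kcal/mol for the barrier in electronic energy above the minimum at the reactant end of the path at B3LYP-D3(BJ)/def2-SVP in the gas phase was 1.8 kcal/mol too high, which counts as a hit.

B: Where does the transition state lie?

A: The transition state lies at 45% of the stretch of the path in which the bonds change. For its place, the blind forecast that the transition state would be central holds: judged by how far the bond changes have come, the transition state is central.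

B: Do the two bonds at C2 change together or one after the other?

A: C2-N3 is half changed at 46% of the stretch of the path in which the bonds change, and C2-O9 is half changed at 50% of that stretch. The blind forecast that C2-N3 would change before C2-O9 along the path stays open: the calculation does not settle it.

B: In how many stages does the path run?

A: The forecast that the path would run in one stage holds: the path runs in one stage.

B: What do C2-N3 and C2-O9 show near the close of the stretch?

A: For these two bonds, at 96% of the stretch of the path in which the bonds change the electronic energy at B3LYP-D3(BJ)/def2-SVP in the gas phase is 0.8 kcal/mol above the minimum at the reactant end of the path, with C2-N3 at 1.49 Å (bond order 0.95), C2-O9 at 2.25 Å (0.04). At 96% of that stretch the path is not yet at its end: the energy there lies 18.7 kcal/mol above the minimum at the product end of the path. The calculation gives a reaction energy of -17.9 kcal/mol in electronic energy between the minima at the two ends of the path at B3LYP-D3(BJ)/def2-SVP in the gas phase.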